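The bonds to be made and changed can all be read from the drawn reaction: `C[C:2](C)=[S+:1][O-:8].C[C:3]#[C:5]C=O>>C[C:2]1(C)[S:1][O:8][C:5](C=O)=[C:3]1C`. The step drawn here, read from left to right, is a 1,3-dipolar cycloaddition of a sulfine (a thiocarbonyl oxide) to an alkyne. Two new bonds have to be made: C2-C3, between the carbon of the sulfine and one alkyne carbon, and O8-C5, between the oxygen of the sulfine and the other alkyne carbon. Neither partner has to lose a bond outright: each atom stays joined to its neighbours in its own molecule. What changes there is the bond order. C2-S1, drawn as a double bond in the sulfine, drops to a single bond. C3-C5, drawn as a triple bond in the alkyne, drops to a double bond. S1-O8 is drawn as a single bond on both sides of the arrow.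

Now the atoms one at a time. The reacting unit of the sulfine is a chain of three atoms, C2, S1 and O8, with S1 in the middle. C2 carries two methyl groups and no hydrogen. S1 carries the formal plus charge and O8 the formal minus charge. The alkyne is a chain of four carbons with an aldehyde group at one end. C3 bears a methyl group and C5 bears the aldehyde group, so the two alkyne carbons differ as drawn. The product joins C2 to the methyl-bearing C3, and O8 to the aldehyde-bearing C5. The carbon-oxygen double bond of the aldehyde group is drawn unchanged on both sides of the arrow, and all three methyl groups stay on their carbons.

In the product, C2, S1, O8, C5 and C3 make up a five-membered ring. C2 now has four single bonds: to its two methyl groups, to S1 and to C3. S1 stands between C2 and O8, singly bonded to each, and the drawn product carries no formal charges. The only double bond in the ring is C3-C5, with the methyl group on C3 and the aldehyde group on C5. These same five atoms are the reacting atoms that form a ring of five at the saddle point.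

Energies are electronic, at B3LYP-D3(BJ)/def2-SVP in the gas phase, counted from the complex of the two partners; how far a bond has come means the share made of its change in Wiberg bond order between the path's two ends. This step's barrier is 20.6 kcal/mol and its reaction energy -52.1 kcal/mol. At the saddle point C2-C3 measures 2.18 Å (bond order 0.37) and O8-C5 measures 2.20 Å (bond order 0.26). At the saddle point the two forming bonds have come 31% of their way on the mean; its class, 405 steps computed alike, has a median of 30%, with eight of ten from 28% to 31%: this step lies at the upper edge of that span, within a point of its end. Halved at the median of their reaction energies, -57.5 kcal/mol, these steps show a median of 29% at the saddle points of the more downhill half and of 30% in the other half: within a point of each other: in this class the two halves do not part; this step is of the less downhill half. Beside two other classes computed alike, from the most downhill on, each with its median reaction energy and the median of how far the bonds have come at its saddle points: this step's class, 405 steps: -57.5 kcal/mol, 30%; a transfer of two hydrogens from formic acid to an imine, drawn as one step, 37 steps: -17.3 kcal/mol, 50%; a loss of carbon monoxide from a furan-2,3-dione to an alpha-oxoketene, 158 steps: +18.8 kcal/mol, 69%. Eight of ten or more of the steps of this step's class keep within 2 points of its median; allow for as much on a next step of the class. The def2-SVP basis is too small for the bonds of oxidised sulfur. With the geometries unchanged, a better level, ωB97M-V/def2-TZVP, gives this step a barrier of 28.0 kcal/mol and a reaction energy of -43.4 kcal/mol. At ωB97M-V/def2-TZVP the median reaction energy for this step's class would be about -50 kcal/mol in place of -57.5 kcal/mol.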